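Shown `C1N(c2cc(C)[c:6]3[cH:5][c:1](NC(c4ccc(Cl)c(c4)Cl)=O)ccc3n2)CCC1.[CH3:3]>>c1(Cl)cc(ccc1Cl)C(=O)N[C:1]1[C@@H:5]([c:6]2c(nc(N3CCCC3)cc2C)C=C1)[CH3:3]`, the forecaster thought at once of the methyl carbon C3 attacking the ring carbon C5 in the benzo half of the fused system. The step is an attack of a small carbon radical at a ring carbon of a six-membered aromatic ring. In the substrate C5 carries a hydrogen, C1 carries the amide nitrogen, and C6 is a ring-fusion carbon bonded to C5. In the drawn product C5 is tetrahedral and bears both that hydrogen and the methyl group, while C1 is drawn as the radical carbon. C5-C3 is the one bond that forms, and none breaks. C1-C5 and C5-C6 are drawn as single bonds in the product.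

The forecaster reasoned from benzene as a reference. It thought that the fused system should give up less ring stabilisation than benzene would. The forecaster expected the pyridine ring to stay intact and the unpaired electron to spread over the remaining ring. It expected the lone pair of the amide nitrogen on C1 to help, and it expected the aminopyridine ring to add further delocalization. Both effects should lower the barrier. The forecaster thought that C5 and C6 would have to pucker and that the methyl group on the neighbouring ring would be pressed, which would return part of the gain. The forecaster judged that the net shift would be downward. It expected a clearly exothermic step and an early transition state, and it expected the forming C5-C3 bond to be long there.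

Gas-phase electronic energy is meant, counted from the isolated molecules. Behind both energies and geometries stands a neural network potential, OrbMol v2.

For the climb itself, the calculation assigns the step a 5.8 kcal/mol barrier. The blind guess of 8.0 kcal/mol for the barrier proved 2.2 kcal/mol too high. The overall change carries a -25.4 kcal/mol reaction energy between the separate, relaxed molecules of both sides. One initial conformer lies behind the barrier.

The ring bonds at C5 come next. The substrate side has C1-C5 at 1.37 Å at the path's start and C5-C6 measuring 1.41 Å in the path's first minimum. The saddle geometry shows a C1-C5 length of 1.40 Å at the transition state and C5-C6 measuring 1.43 Å at the transition state. Opposite these stand C1-C5 measuring 1.50 Å at the path's product end and C5-C6 measuring 1.51 Å at the product end of the path.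

The new bond, finally, shows C5-C3 measuring 1.55 Å at the end of the path and C5-C3 measuring 2.27 Å at the saddle point. The guess of 2.30 Å for C5-C3 came out 0.03 Å too long. The potential imitates ωB97M-V in def2-TZVPD. A shift fitted to DFT on like steps raised the energy of the separated reactants by four tenths of a kcal/mol.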